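`C=[C:6]([N:8]=[C:7]=O)[NH:9]N`

Two bonds carry this rearrangement: N9-C7 has to be made and N9-C6 has to be broken. In the reactant `C=[C:6]([N:8]=[C:7]=O)[NH:9]N` the carbon C6 holds three things: a terminal methylene group, the isocyanate nitrogen N8, and the nitrogen N9 of a hydrazino group. In the product `C=[C:6]=[N:8][C:7](=O)[NH:9]N` the hydrazino group sits on the former isocyanate carbon C7, which keeps its oxygen. As drawn, N8-C7 drops to a single bond and C6-N8 rises to a double bond, so that C6 ends up doubly bonded on both sides. The migrating nitrogen N9 moves from one end of the C6, N8, C7 chain to the other, and the reacting atoms form a ring of four atoms at the transition state.

The drawn structures leave several matters open. Do the making and the breaking go on side by side, or one after the other? Where on the path does the transition state lie? How high is the barrier for a shift through so small a ring?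

Two conventions are needed for what comes next. For the bonds, by bond order is meant the Wiberg bond order in the IAO basis. For the energies, unless something else is named, an energy here is an electronic energy at B3LYP-D3(BJ)/def2-SVP in the gas phase, and a barrier is counted from the minimum at the reactant end of the path.

The natural place to start is near the reactant end, with attention on the distance from N9 to the isocyanate carbon and on the state of the bond that still ties N9 to C6. In the computed path, at 24% of the stretch of the path in which the bonds change the electronic energy at B3LYP-D3(BJ)/def2-SVP in the gas phase is 28.3 kcal/mol above the minimum at the reactant end of the path, with N9-C7 at 1.89 Å (bond order 0.37), N9-C6 at 1.47 Å (0.95).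

The question of sequence can then be put directly to the two bonds, each taken at the midpoint of its own change. The calculation finds that N9-C7 reaches half of its change at 44% of the stretch of the path in which the bonds change. For the other bond, N9-C6 reaches half of its change at 66% of that stretch. As for the sequence, along the path N9-C6 lags behind N9-C7. As for the overall form, the path runs in one stage.

Next comes the location of the saddle point. On the same scale, the transition state lies at 71% of the stretch of the path in which the bonds change, and judged by how far the bond changes have come, the transition state is late. The thing to inspect there is again the pair of distances from N9, one to each carbon: at 71% of the stretch of the path in which the bonds change the electronic energy at B3LYP-D3(BJ)/def2-SVP in the gas phase is 45.2 kcal/mol above the minimum at the reactant end of the path, with N9-C7 at 1.52 Å (bond order 0.84), N9-C6 at 1.94 Å (0.45).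

The height of the climb is thereby fixed. The path's own profile corresponds to a 45.2 kcal/mol barrier in electronic energy above the minimum at the reactant end of the path at B3LYP-D3(BJ)/def2-SVP in the gas phase. A single-point treatment on the same geometries yields a 42.6 kcal/mol barrier in electronic energy above the minimum at the reactant end of the path at ωB97M-V/def2-TZVP//B3LYP-D3(BJ)/def2-SVP in the gas phase.

What remains is the product end of the stretch, where the points of interest are whether N9 retains any tie to C6 and what the energy is there. Close to the end, at 99% of the stretch of the path in which the bonds change the electronic energy at B3LYP-D3(BJ)/def2-SVP in the gas phase is 29.6 kcal/mol above the minimum at the reactant end of the path, with N9-C7 at 1.41 Å (bond order 1.08), N9-C6 at 2.39 Å (0.04).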